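`C/[C:6](=[N:5]\C1CC1)[N-:4][N+:1]#[C:3]c1ccc(F)cc1`

On C3 sits a para-fluorophenyl group, on N5 a cyclopropyl group and on C6 a methyl group, in the reaction as drawn: `C/[C:6](=[N:5]\C1CC1)[N-:4][N+:1]#[C:3]c1ccc(F)cc1>>C[c:6]1[n:5](C2CC2)[c:3](-c2ccc(F)cc2)[n:1][n:4]1`. As drawn, from left to right, this step is a ring closure of an N-imidoyl nitrile imine to a 4H-1,2,4-triazole.

What joins these atoms in the reactant? An open chain runs from C3 through N1 and N4 to C6, and it ends at N5. C3 is triply bonded to N1. N1 carries the formal positive charge, and its neighbour N4 carries the formal negative charge. N4 is singly bonded to C6, and C6 is doubly bonded to N5. Neither N1 nor N4 bears a substituent. The two formal charges cancel, and the molecule as a whole is neutral.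

Which bond has to be made? The two ends of the chain, C3 and N5, are the atoms that meet. C3-N5 forms.

What becomes of the multiple bonds? Written with localised bonds, the product has a different pattern. The triple bond C3-N1 drops to a double bond. C6-N5 drops to a single bond. N4-C6 rises to a double bond.

What is new in the product? It holds a five-membered ring of two carbons and three nitrogens, and it carries no formal charges. N5 now bears the cyclopropyl group and is bonded to both ring carbons, C3 and C6. C3 now has N5 as a neighbour beside N1 and its para-fluorophenyl group.

Electronic energies in the gas phase, barriers from the reactant at its lowest located minimum; both levels on geometries from B3LYP-D3(BJ)/def2-SVP.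

From B3LYP-D3(BJ)/def2-SVP to B3LYP-D3(BJ)/def2-TZVP this step's barrier goes from 5.1 kcal/mol to 5.0 kcal/mol: by -0.1 kcal/mol. The class's own record, 65 steps computed alike: a median move of -0.2 kcal/mol, eight of ten from -0.5 kcal/mol to +0.2 kcal/mol: this step lies inside that span. Between B3LYP-D3(BJ)/def2-SVP and B3LYP-D3(BJ)/def2-TZVP the class's median move is small, -0.2 kcal/mol: on a next step of this class computed alike it is the allowance that counts: 0.4 kcal/mol around the barrier at B3LYP-D3(BJ)/def2-SVP with the median added, as in eight of ten or more of these steps. Left as they are, this step's two barriers are 0.1 kcal/mol apart; adding the median gives 4.9 kcal/mol and leaves 0.1 kcal/mol: within the allowance. The 65 steps counted do not include this step.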